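Let us put the step on the board: `CC(O)[CH:8]([OH:7])[C:3](O)=[O:6]>>CC(O)[C:8](=[O:7])[CH:3](O)[OH:6]`.

The forecaster reasoned that two hydrogens would shift in the same step, H8 as a hydride from C8 to C3 and H7 as a proton from O7 to O6. Before we follow that thought, let us read the drawing ourselves. On the left, C8 carries H8 and a hydroxyl group made of O7 and H7, and C3 is the carboxyl carbon, double-bonded to O6. On the right, C8 is a ketone carbon, and C3 carries the former H8 and two hydroxyl groups. So C3-H8 and O6-H7 form, C8-H8 and O7-H7 break, C8-O7 rises to a double bond and C3-O6 drops to a single bond.

Back to the forecaster. It reasoned that such a shift in a neutral, uncatalyzed molecule should be costly because the hydride would have to pass through a tight three-center arrangement. The carboxyl pi system would be destroyed along the way, and the proton would have to bridge two oxygens at some expense. The forecaster judged the step to be uphill because a carboxylic acid is a very stable group. It expected the new ketone to compensate only partly. The forecaster concluded that an uphill step should place the transition state late, with the breaking bonds already stretched. It expected C8-H8 to be lengthened well past its normal value. The forecaster pictured H7 as a lighter, more easily moved particle in a bridge between the oxygens, but was mistaken in calling it lighter, since H7 and H8 have the same mass. It guessed a figure for the barrier and one for each of these two bonds.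

How high is the climb? Unless something else is named, an energy here is an electronic energy at ωB97M-V/def2-TZVP on geometries from B3LYP-D3(BJ)/def2-SVP in the gas phase, and a barrier is counted from the minimum at the reactant end of the path. Keeping the structures of the saddle point and of the minima on both sides as B3LYP-D3(BJ)/def2-SVP gave them, the barrier in electronic energy above the minimum at the reactant end of the path in the gas phase is 56.4 kcal/mol at B3LYP-D3(BJ)/def2-SVP, 58.9 kcal/mol at M06-2X/def2-TZVP and 57.8 kcal/mol at ωB97M-V/def2-TZVP. The blind forecast of 52.0 kcal/mol for the barrier in electronic energy above the minimum at the reactant end of the path at ωB97M-V/def2-TZVP//B3LYP-D3(BJ)/def2-SVP in the gas phase came out 5.8 kcal/mol too low. Beside the barrier we write a reaction energy of 17.3 kcal/mol in electronic energy between the minima at the two ends of the path at ωB97M-V/def2-TZVP//B3LYP-D3(BJ)/def2-SVP in the gas phase.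

Now the geometry, beginning with the bond that H8 leaves. The optimised reactant has C8-H8 measuring 1.11 Å at the reactant end of the path, and the saddle point has C8-H8 measuring 1.37 Å at the transition state. The forecast of 1.38 Å for C8-H8 came out 0.01 Å too long, which counts as a hit.

The bond that H7 leaves comes next. Its reactant value is O7-H7 measuring 0.97 Å at the reactant end of the path, and the saddle point shows O7-H7 measuring 1.75 Å at the transition state. Turning to this bond's verdict, the forecast of 1.25 Å for O7-H7 came out 0.50 Å too short.

On the receiving side, the saddle point has C3-H8 measuring 1.54 Å and O6-H7 measuring 1.02 Å. The finished bonds show C3-H8 measuring 1.11 Å at the product end of the path and O6-H7 measuring 0.97 Å.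

What motion carries the molecule over the saddle? The calculation has a single imaginary frequency of 983i cm-1. C8-H8 makes up 51% of the stretching of the four forming and breaking bonds in the imaginary mode, and C3-H8 makes up 39% of the stretching of the four forming and breaking bonds in the imaginary mode.

Now we ask how far each bond has come. The bond orders are of Wiberg's kind, in the IAO basis and the charges are IAO charges, at B3LYP-D3(BJ)/def2-SVP. C8-H8 has made 50% of its change in bond order at the transition state, and O7-H7 has made 86% of its change in bond order. C3-H8 has made 36% of its change in bond order, and O6-H7 has made 83% of its change in bond order. On average the four forming and breaking bonds stand at 64% of their change in bond order, and the calculation adds a synchronicity of 0.78 at the transition state. Along the path the bonds change in one stage.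

As for where the saddle point stands on the path, the blind forecast that the transition state would be late holds: the saddle point is late.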